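Start with the bonds, class: in `COc1ccc([Si:9](C)(C)[CH2:8][C:5]#[N:3])cc1>>COc1ccc([Si:9](C)(C)[N:3]=[C:5]=[CH2:8])cc1`, Si9-N3 forms and Si9-C8 breaks. The step drawn here, read from left to right, is a 1,3 shift of silicon from carbon to nitrogen in alpha-silyl nitriles. Now read the drawing with care. On the left, Si9 carries two methyl groups, an aryl ring with a methoxy group, and C8. C8 is a methylene carbon joined to C5, and C5-N3 is drawn as a triple bond. On the right, the silicon stands on N3, C8-C5 rises to a double bond, and C5-N3 is drawn as a double bond. The methyl groups and the ring stay on Si9 throughout.

What do you want to know? How high is the saddle point that carries the silicon across? Is "the barrier" one number or several? What becomes of it when you change the kind of energy, and what when you change the level?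

We need a convention, and here it is: unless something else is named, barriers are counted from the reactant at its lowest located minimum and given in electronic energy, in the gas phase, at ωB97M-V/def2-TZVP//B3LYP-D3(BJ)/def2-SVP. Take the bare electronic energy, where the calculation gives a barrier of 52.2 kcal/mol in electronic energy above the reactant at its lowest located minimum at ωB97M-V/def2-TZVP//B3LYP-D3(BJ)/def2-SVP in the gas phase.

Now go through the kinds of energy one at a time. With the zero-point energy in, you have a barrier of 50.9 kcal/mol in electronic energy with zero-point energy above the reactant at its lowest located minimum at ωB97M-V/def2-TZVP//B3LYP-D3(BJ)/def2-SVP in the gas phase. Enthalpy comes next, and there you read a barrier of 50.5 kcal/mol in enthalpy above the reactant at its lowest located minimum at ωB97M-V/def2-TZVP//B3LYP-D3(BJ)/def2-SVP in the gas phase. And free energy? The harmonic treatment yields a barrier of 51.5 kcal/mol in free energy (harmonic, 1 atm) above the reactant at its lowest located minimum at ωB97M-V/def2-TZVP//B3LYP-D3(BJ)/def2-SVP in the gas phase. At the level of the geometries, the same comparison looks like this: at B3LYP-D3(BJ)/def2-SVP in the gas phase, free energy (harmonic, 1 atm) in place of electronic energy moves the barrier, counted from the reactant at its lowest located minimum, by 0.7 kcal/mol: the two values count as about the same.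

What are low modes after Grimme? Each vibration receives an entropy between that of a harmonic oscillator and that of a free rotor, closer to the rotor the softer the vibration, while zero-point energy and enthalpy stay harmonic. This treatment brings you to a barrier of 51.5 kcal/mol in free energy (low modes after Grimme, 1 atm) above the reactant at its lowest located minimum at ωB97M-V/def2-TZVP//B3LYP-D3(BJ)/def2-SVP in the gas phase.

What about the standard state? The harmonic treatment now gives a barrier of 51.5 kcal/mol in free energy (harmonic, 1 M) above the reactant at its lowest located minimum at ωB97M-V/def2-TZVP//B3LYP-D3(BJ)/def2-SVP in the gas phase. With the low modes after Grimme, you have a barrier of 51.5 kcal/mol in free energy (low modes after Grimme, 1 M) above the reactant at its lowest located minimum at ωB97M-V/def2-TZVP//B3LYP-D3(BJ)/def2-SVP in the gas phase.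

Next, hold the structures and change only the method behind the energy. Keeping the structures of the saddle point and of the minima on both sides as B3LYP-D3(BJ)/def2-SVP gave them, the barrier in electronic energy above the reactant at its lowest located minimum in the gas phase is 54.5 kcal/mol at B3LYP-D3(BJ)/def2-SVP, 54.6 kcal/mol at B3LYP/6-31G(d), 56.8 kcal/mol at ωB97X-D/6-311+G(d,p) and 52.2 kcal/mol at ωB97M-V/def2-TZVP. Set each against the level of the geometries. On the one hand, in electronic energy in the gas phase, the change from B3LYP-D3(BJ)/def2-SVP to B3LYP/6-31G(d)//B3LYP-D3(BJ)/def2-SVP moves the barrier, counted from the reactant at its lowest located minimum, by 0.1 kcal/mol: the two values count as about the same. On the other, in electronic energy in the gas phase, the change from B3LYP-D3(BJ)/def2-SVP to ωB97X-D/6-311+G(d,p)//B3LYP-D3(BJ)/def2-SVP raises the barrier, counted from the reactant at its lowest located minimum, by 2.3 kcal/mol.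

Where does the step lead? The path has a reaction energy of 8.1 kcal/mol in electronic energy between the minima at the two ends of the path at B3LYP-D3(BJ)/def2-SVP in the gas phase. It also has a reaction energy of 9.4 kcal/mol in electronic energy between the minima at the two ends of the path at ωB97M-V/def2-TZVP//B3LYP-D3(BJ)/def2-SVP in the gas phase.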